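Student: How do I find the barrier for two groups trading places on neighbouring carbons, and where the saddle point sits along the way?

Here is the problem. Take the reaction `C[C:2](O)([OH:1])[CH:9](N)[CH2:4]O>>C[C:2](O)([CH2:4]O)[CH:9](N)[OH:1]`. The level is ωB97M-V/def2-TZVP//B3LYP-D3(BJ)/def2-SVP in the gas phase and the energies are given in electronic energy, unless something else is named; a barrier is counted from the minimum at the reactant end of the path. How high is the barrier, and where on the path does the transition state lie?

Start from the drawn structures. On the reactant side, C2 carries a methyl group, two hydroxyl groups, one of them O1, and the neighbour C9. C9 carries the amino group and the hydroxymethyl carbon C4. On the product side, O1 stands on C9 and C4 stands on C2. So four bonds are in play. C2-O1 breaks and C9-C4 breaks. C2-C4 forms and C9-O1 forms. The two carbons C2 and C9 stay joined throughout, and the reacting atoms make a ring of four at the transition state.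

What does that ring look like? The optimised saddle point has 2.27 Å for C2-C4 and 2.18 Å for C9-O1 and 2.21 Å for C9-C4 and 2.24 Å for C2-O1 at the transition state. For scale, the reactant shows C2-O1 measuring 1.41 Å at the reactant end of the path and C9-C4 measuring 1.53 Å.

How far has each bond come at that point? One note on terms: by bond order is meant the Wiberg bond order in the IAO basis, by charge the IAO charge, at B3LYP-D3(BJ)/def2-SVP. For the departing oxygen, C2-O1 has made 85% of its change in bond order at the transition state, and for the departing carbon, C9-C4 has made 69% of its change in bond order. For the two new bonds, C2-C4 has made 27% of its change in bond order, while C9-O1 has made 17% of its change in bond order. Comparing old with new at the oxygen, C2-O1 is further along than C9-O1 at the transition state. At the migrating carbon, C9-C4 is further along than C2-C4 at the transition state.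

Where does the charge go while O1 is between its two carbons? The calculation finds -0.55 e on O1 at the reactant end of the path and -0.87 e on O1 at the transition state.

Does the swap pass through an intermediate? In the computed profile, the path has a single stage. Where on it is the top? Over the whole set, the four forming and breaking bonds have made 49% of their change in bond order on average at the transition state, and the saddle point is central.

Now the height of the climb. With four bonds stretched in the ring, the result is a 98.6 kcal/mol barrier in electronic energy above the minimum at the reactant end of the path at ωB97M-V/def2-TZVP//B3LYP-D3(BJ)/def2-SVP in the gas phase.

The answer: a barrier of 98.6 kcal/mol in electronic energy above the minimum at the reactant end of the path at ωB97M-V/def2-TZVP//B3LYP-D3(BJ)/def2-SVP in the gas phase; a central transition state.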